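In `C[C:1]1=[CH:4][C@@:6]2(C3OCCO3)[N:3]=[N:11][C@@H:8]1[N:2]=[N:7]2>>C[c:1]1[cH:8][n:11][n:3][c:6](C2OCCO2)[cH:4]1.[N:7]#[N:2]` the bonds that have to break are C8-N2 and N7-C6, and no two atoms unjoined on the left stand joined on the right. As drawn, from left to right, this step is a retro-Diels-Alder loss of dinitrogen from the bicyclic adduct of an azine and an alkyne. The reactant `C[C:1]1=[CH:4][C@:6]2(C3OCCO3)[N:7]=[N:2][C@H:8]1[N:11]=[N:3]2` is a bicycle with C6 and C8 as its bridgeheads, linked by three bridges of two atoms each: C4 and C1, N3 and N11, N2 and N7. Any two of the bridges make up a six-membered ring. It holds two nitrogen-nitrogen double bonds, N3-N11 and N2-N7, and one carbon-carbon double bond, C1-C4. C6 carries a dioxolane ring, attached through the carbon between its two oxygens, and C8 carries a hydrogen. These two bridgeheads are the stereocentres of the reactant; the product side has none. N2 and N7 end up as the separate molecule `[N:7]#[N:2]`, in which N2-N7 rises from a double to a triple bond. The other six bridge and bridgehead atoms make up the aromatic ring of `C[c:1]1[cH:8][n:11][n:3][c:6](C2OCCO2)[cH:4]1`, a six-membered ring with N3 and N11 as its two adjacent nitrogens and with C6 and C8 opposite each other. C8-N11, C8-C1, C6-N3 and C6-C4 gain double-bond character, and N3-N11 and C1-C4, drawn double on the left, become ring bonds of that same kind. Throughout this class one molecule becomes two; a reaction energy here is the product side's energy less the reactant side's, taken between the separate, relaxed molecules of the two sides; a single level serves throughout, B3LYP-D3(BJ)/def2-SVP in the gas phase, for geometries and harmonic frequencies too. In electronic energy the reaction energy is -59.1 kcal/mol, with zero-point energy -61.7 kcal/mol: this step's correction comes to -2.6 kcal/mol. Every vibration keeps some energy even at absolute zero, its zero-point energy, and the correction is the change of that energy; where one molecule splits, some of its vibrations turn into translation and rotation of the two parts, which takes from the product side's zero-point energy. Whatever the class, over 8,900 computed steps in which one molecule becomes two, the largest with 27 non-hydrogen atoms, the middle one of the corrections is -3.7 kcal/mol; four in five stay between -5.0 kcal/mol and -2.4 kcal/mol; so the rule by the count of molecules reads, for a step of no known class: its electronic reaction energy less 3.7 kcal/mol, with 1.3 kcal/mol as the margin. Narrowed to this class (54 counted steps) the median correction is -2.4 kcal/mol and four in five fall between -2.5 kcal/mol and -2.2 kcal/mol; the step told here stands under that range. On a further step of the class the estimate of the reaction energy with zero-point energy is its electronic reaction energy less 2.4 kcal/mol, with a margin of 0.2 kcal/mol (how far that range reaches from its median: at least four in five of the counted steps stay within that margin); the margins told here describe the correction's spread, not the reaction energy's accuracy. On this step, by the count of molecules alone, -59.1 kcal/mol less 3.7 kcal/mol gives -62.8 kcal/mol, which lies 1.1 kcal/mol from the computed -61.7 kcal/mol: inside the count's margin of 1.3 kcal/mol. By the class's median, -59.1 kcal/mol less 2.4 kcal/mol, the estimate for this step is -61.5 kcal/mol: a gap of 0.2 kcal/mol to the computed -61.7 kcal/mol, inside the class's margin of 0.2 kcal/mol; here the class's rule comes nearer; since the class's margin is the longer side of the class's range, a step beyond the end nearer the median can still lie inside that margin.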